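`CC(C)C[C@@H:2](C)[C:5](=O)[N:1]=[N+:8]=[N-:3]`

At the reacting atoms, C5 is a carbonyl carbon with a doubly bonded oxygen, and it stands between C2 and N1. C2 carries a hydrogen, a methyl group and an isobutyl group, and its configuration is specified in the drawing. The azide chain runs N1, N8, N3, with a single bond from N1 to C5, a formal plus charge on N8 and a formal minus charge on N3. The whole reaction as drawn: `CC(C)C[C@@H:2](C)[C:5](=O)[N:1]=[N+:8]=[N-:3]>>CC(C)C[C@@H:2](C)[N:1]=[C:5]=O.[N:8]#[N:3]`. As drawn, from left to right, this step is a Curtius rearrangement. The left side is one molecule, the acyl azide `CC(C)C[C@@H:2](C)[C:5](=O)[N:1]=[N+:8]=[N-:3]`. The right side has two molecules, the isocyanate `CC(C)C[C@@H:2](C)[N:1]=[C:5]=O` and dinitrogen `[N:8]#[N:3]`. In the isocyanate, N1 is bonded to C2 and C5, and C5 is the middle atom between N1 and the oxygen. Dinitrogen is made of N8 and N3, with no formal charge on either. On the product side, C2-N1 is the new bond. C2-C5 breaks, and N1-N8 breaks too. C5-N1 rises to a double bond. N8-N3 is drawn double in the azide and triple in dinitrogen.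

Reaction energies are differences between the separate, relaxed molecules of the two sides; one set of geometries, optimised at B3LYP-D3(BJ)/def2-SVP, serves both levels; all energies are electronic energies in the gas phase. This step's reaction energy reads -45.2 kcal/mol at B3LYP-D3(BJ)/def2-SVP and -54.0 kcal/mol at ωB97M-V/def2-TZVP; that is a shift of -8.8 kcal/mol. Among the 224 steps counted for this class, the shift has its median at -9.1 kcal/mol; -9.6 kcal/mol to -8.6 kcal/mol holds eight of ten; this step, one of those counted, lies inside that span. Given a further step of the class, take 9.1 kcal/mol off its reaction energy at B3LYP-D3(BJ)/def2-SVP to estimate the one at ωB97M-V/def2-TZVP, with a margin of 0.5 kcal/mol, that span's farthest reach from its median; it is the shift's spread that the margin measures: how near either level comes to the true value is another matter. This step by the rule: -45.2 kcal/mol less 9.1 kcal/mol comes to -54.3 kcal/mol, against -54.0 kcal/mol at ωB97M-V/def2-TZVP, 0.3 kcal/mol away, inside the margin.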